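`C#[C:1][C@H:4](C)[CH2:3][C:8](C)=O`

A terminal ethynyl group and a methyl group sit on the stereocentre C4, and an acetyl group sits next to it on the methylene carbon C3, in the reaction `C#[C:1][C@H:4](C)[CH2:3][C:8](C)=O>>C[CH:4]=[CH2:3].C#[C:1][C:8](C)=O`. Steps of two public data sets, computed anew, with the same pattern of forming, breaking and order-changing bonds between the same elements make up its class. The reactant is an open-chain ketone, and the four reacting carbon atoms lie in one unbranched run: C1, the inner carbon of the triple bond, is bonded to C4, C4 to C3, and C3 to the carbonyl carbon C8. C4 also bears a hydrogen atom, C3 bears two hydrogen atoms, and C8 bears the carbonyl oxygen and a second methyl group. The terminal carbon of the triple bond keeps its hydrogen atom and stands outside the labelled reacting atoms. Two bonds of the carbon skeleton break: C4-C1 and C3-C8. One new bond forms, C8-C1, between the inner alkyne carbon and the carbonyl carbon. C4-C3 rises to a double bond. At the saddle point, C1, C4, C3 and C8 form a ring of four atoms. The ethynyl group exchanges its attachment at C4 for one at C8. Every hydrogen atom stays on the carbon that bears it in the reactant, and the triple bond and the carbonyl group are drawn unchanged on both sides. One molecule becomes two: propene, `[CH2:3]=[CH:4]C`, has the new double bond between C4 and C3, with the methyl group on C4, and the alkynyl ketone `C#[C:1][C:8](C)=O` has the ethynyl group on C8, beside the carbonyl oxygen and the methyl group. Both barriers are electronic energies in the gas phase, counted from the minimum at the reactant end of the path, on geometries from B3LYP-D3(BJ)/def2-SVP. From M06-2X/def2-TZVP to ωB97M-V/def2-TZVP this step's barrier goes from 86.1 kcal/mol to 86.5 kcal/mol: by +0.4 kcal/mol. The class's own record, 413 steps computed alike: a median move of +0.6 kcal/mol, eight of ten from -0.9 kcal/mol to +1.7 kcal/mol: this step lies inside that span. What to allow for on a next step of this class computed alike: 1.5 kcal/mol around the barrier at M06-2X/def2-TZVP with the class's median added, as in eight of ten or more of these steps. This step's own sum, 86.7 kcal/mol, misses its barrier at ωB97M-V/def2-TZVP by 0.2 kcal/mol: within the allowance; without the median added the miss is 0.4 kcal/mol; this step is itself among the 413 steps counted.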